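We start with the ring on the left of `C[C:3]1(C)[S:5][CH:9]=[CH:1][CH:6]=[C:8]1c1ccoc1>>C[C:3](C)=[C:8](c1ccoc1)/[CH:6]=[CH:1]\[CH:9]=[S:5]`, and with what sits on it. C3 carries two methyl groups and is bonded to S5 and to C8. C8 carries a furan ring, and C6, C1 and C9 each carry one hydrogen. S5 closes the ring between C9 and C3.

Now we read across the arrow. S5-C3 breaks. C3-C8 rises to a double bond, S5-C9 rises to a double bond and C6-C1 rises to a double bond. C8-C6 drops to a single bond and C1-C9 drops to a single bond.

As drawn, from left to right, this step is a six-electron ring opening of a 2H-thiopyran, in which the bond from sulfur to the saturated ring carbon breaks, to an open-chain thiocarbonyl compound with a cis middle double bond.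

What might we expect from the drawing alone? The forecaster reasoned that the two methyl groups would push toward the open form, since the new C3-C8 double bond would be tetrasubstituted. The furan ring should conjugate with that double bond and with the chain, and this should further stabilise the open isomer. The forecaster argued that a thiocarbonyl group is a weak double bond. It mistakenly credited the ring with cyclic conjugation, which the saturated C3 rules out, and reasoned that giving up a carbon-sulfur single bond and this conjugation for that group would cost energy. The open chain was therefore expected to stay above the ring. The forecaster judged that the reverse closure of the chain would be easy. The barrier was expected to be the reaction energy plus a further climb above the product.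

Now we turn to the calculation. The setting, unless another is named: electronic energy, ωB97M-V/def2-TZVP//B3LYP-D3(BJ)/def2-SVP, the gas phase, with a barrier measured from the reactant at its lowest located minimum.

For the saddle point, the calculation gives a barrier of 30.8 kcal/mol above the reactant at its lowest located minimum, in electronic energy at ωB97M-V/def2-TZVP//B3LYP-D3(BJ)/def2-SVP in the gas phase. The blind forecast of 24.0 kcal/mol for the barrier in electronic energy above the reactant at its lowest located minimum at ωB97M-V/def2-TZVP//B3LYP-D3(BJ)/def2-SVP in the gas phase lies 6.8 kcal/mol under the calculated value.

Let us walk through the kinds of energy. Our first stop is a barrier of 29.5 kcal/mol above the reactant at its lowest located minimum, in electronic energy with zero-point energy at ωB97M-V/def2-TZVP//B3LYP-D3(BJ)/def2-SVP in the gas phase. Next comes a barrier of 29.5 kcal/mol above the reactant at its lowest located minimum, in enthalpy at ωB97M-V/def2-TZVP//B3LYP-D3(BJ)/def2-SVP in the gas phase.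

The free energy of activation is the gap in free energy between the saddle point and the reactant. Here we write down a barrier of 29.4 kcal/mol above the reactant at its lowest located minimum, in free energy (harmonic, 1 atm) at ωB97M-V/def2-TZVP//B3LYP-D3(BJ)/def2-SVP in the gas phase. The barrier, counted from the reactant at its lowest located minimum, falls by 1.4 kcal/mol when free energy (harmonic, 1 atm) takes the place of electronic energy at B3LYP-D3(BJ)/def2-SVP in the gas phase. With the low modes treated differently, we find a barrier of 29.4 kcal/mol above the reactant at its lowest located minimum, in free energy (low modes after Grimme, 1 atm) at ωB97M-V/def2-TZVP//B3LYP-D3(BJ)/def2-SVP in the gas phase. The standard state is the remaining entry on our list, and it brings a barrier of 29.4 kcal/mol above the reactant at its lowest located minimum, in free energy (harmonic, 1 M) at ωB97M-V/def2-TZVP//B3LYP-D3(BJ)/def2-SVP in the gas phase. Both changes at once leave us with a barrier of 29.4 kcal/mol above the reactant at its lowest located minimum, in free energy (low modes after Grimme, 1 M) at ωB97M-V/def2-TZVP//B3LYP-D3(BJ)/def2-SVP in the gas phase.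

Let us now keep the structures and change the method. The barrier in electronic energy above the reactant at its lowest located minimum in the gas phase, always with the saddle point and the minima on both sides as optimised at B3LYP-D3(BJ)/def2-SVP, comes to 22.6 kcal/mol at B3LYP-D3(BJ)/def2-SVP, 21.9 kcal/mol at B3LYP-D3(BJ)/6-31G(d), 28.4 kcal/mol at ωB97X-D/6-311+G(d,p), 29.6 kcal/mol at ωB97X-D/def2-TZVP and 30.8 kcal/mol at ωB97M-V/def2-TZVP.

We can also write each change as a shift. In electronic energy in the gas phase, the change from B3LYP-D3(BJ)/def2-SVP to B3LYP-D3(BJ)/6-31G(d)//B3LYP-D3(BJ)/def2-SVP moves the barrier, counted from the reactant at its lowest located minimum, by 0.7 kcal/mol: the two values count as about the same. Our next line on the board says this: in electronic energy in the gas phase, the change from B3LYP-D3(BJ)/def2-SVP to ωB97X-D/6-311+G(d,p)//B3LYP-D3(BJ)/def2-SVP raises the barrier, counted from the reactant at its lowest located minimum, by 5.8 kcal/mol. The line beneath it is in electronic energy in the gas phase, the change from B3LYP-D3(BJ)/def2-SVP to ωB97X-D/def2-TZVP//B3LYP-D3(BJ)/def2-SVP raises the barrier, counted from the reactant at its lowest located minimum, by 7.0 kcal/mol.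

Where does the step lead? The path ends with a 24.7 kcal/mol reaction energy between the minima at the two ends of the path, in electronic energy at ωB97M-V/def2-TZVP//B3LYP-D3(BJ)/def2-SVP in the gas phase. Beside it stands a 19.2 kcal/mol reaction energy between the minima at the two ends of the path, in electronic energy at B3LYP-D3(BJ)/def2-SVP in the gas phase. We also note a 19.7 kcal/mol reaction energy between the reactant and the product, each at its lowest located minimum, in electronic energy at ωB97M-V/def2-TZVP//B3LYP-D3(BJ)/def2-SVP in the gas phase.

As to the place of the open chain, the blind forecast of 9.0 kcal/mol for the reaction energy in electronic energy between the reactant and the product, each at its lowest located minimum at ωB97M-V/def2-TZVP//B3LYP-D3(BJ)/def2-SVP in the gas phase lies 10.7 kcal/mol under the calculated value.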